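The forecaster's first thought on seeing the two structures below was that an alkoxide one carbon from an ammonium centre should be very poorly stabilised in the gas phase. The drawing itself: `c12cc(ccc1[nH]c(n2)[C@H]([C@H](O)C(C)C)[NH2+:10][C@@:7]([O-:3])(C)Oc1ccccc1)C(C)(C)C.c1ccc[nH:4][c:1]1=[O:11]>>n1c2c(ccc(c2)C(C)(C)C)[nH]c1[C@@H]([NH:10][C@:7](Oc1ccccc1)(C)[OH:3])[C@@H](C(C)C)O.[OH:11][c:1]1cccc[n:4]1`. What happens here is a proton relay by way of 2-pyridone which converts a zwitterionic tetrahedral adduct into the neutral one.

In the substrate, C7 carries a methyl group, a phenoxy oxygen, the negatively charged O3 and the positively charged N10, and N10 bears H10. In the pyridone, H4 sits on the ring nitrogen N4, and O11 sits on C1. As drawn, O3-H4 and H10-O11 form, while N10-H10 and N4-H4 break. In the products, the substrate has lost both formal charges, and the ring carries a hydroxyl group on C1.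

The forecaster reasoned that cancelling the two charges should be strongly downhill. It thought the loss of the lactam form should cost little next to that gain. The forecaster expected the partners to need little reorganisation. It expected the heavy atoms to move hardly at all. The forecaster inferred a figure for the barrier from the driving force and this small movement. It also expected zero-point and thermal corrections to flatten that barrier further.

For the hydrogens, the forecaster reasoned that the two transfers should be asynchronous. It judged O3 to be the strongest base present, and it thought the ring nitrogen-hydrogen bond fairly acidic. The forecaster concluded that H4 should be the further along of the two protons. It thought O11 would be a weak base until N4 had lost its proton. The forecaster expected O11 to become more basic only as anion character developed on the ring. The forecaster therefore expected N4-H4 to be clearly stretched at the transition state and N10-H10 to be stretched less.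

Now for the calculation. Barriers start from the path's first minimum, in gas-phase free energy (Grimme's treatment of low modes, 298 K, 1 atm); at the reactant end the molecules lie together as one complex. The energies and geometries rest on a neural network potential named OrbMol v2.

What does the step release overall? The computation finds a -3.7 kcal/mol reaction energy from the first minimum to the last, where the products lie together as one complex. How high is the step itself? It comes out with a barrier of 1.1 kcal/mol. The blind forecast of 3.0 kcal/mol for the barrier lay 1.9 kcal/mol too high. The start is one located arrangement of the partners, in one conformer, which need not be the lowest.

Next, the two oxygens that each take on a proton. The products have O3-H4 measuring 1.00 Å at the path's product end and H10-O11 at 0.99 Å at the product end. H10-O11 at the saddle, 1.31 Å, is longer than O3-H4, 1.19 Å. Bond orders are Wiberg's, computed with GFN2-xTB. The optimised saddle point structure gives O3-H4 with a bond order of 0.47 in the transition state and H10-O11 with a bond order of 0.33. For the two carbon-oxygen bonds on the list, the computed values are C7-O3 with a bond order of 1.12 and O11-C1 with a bond order of 1.34.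

That leaves the two bonds that break. The ammonium side comes first, where the computation gives N10-H10 with a bond order of 0.55. Its lengths are N10-H10 at 1.05 Å at the reactant end and N10-H10 at 1.19 Å at the transition state. The guess of 1.12 Å for N10-H10 proved 0.07 Å too short.

On the ring side, the computed bond has N4-H4 with a bond order of 0.40. The lengths here are N4-H4 at 1.05 Å at the path's start and N4-H4 at 1.30 Å in the transition structure. The guess of 1.32 Å for N4-H4 turned out 0.02 Å too long. The potential mimics ωB97M-V in def2-TZVPD. The energy of the saddle point was lowered by three tenths of a kcal/mol, to match DFT on similar steps.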